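`Fc1ccc([C:4]#[N+:8][O-:2])cc1.C[C:3]#[CH:5]`

Two bonds have to be made, C4-C3 and O2-C5, and the drawing shows where: `Fc1ccc([C:4]#[N+:8][O-:2])cc1.C[C:3]#[CH:5]>>C[c:3]1[c:4](-c2ccc(F)cc2)[n:8][o:2][cH:5]1`. As drawn, from left to right, this step is a 1,3-dipolar cycloaddition of a nitrile oxide to an alkyne. The left side holds two separate molecules. One is the nitrile oxide: a para-fluorophenyl ring is attached to C4, C4 is triple-bonded to N8, and N8 is bonded to O2. N8 carries a formal plus charge and O2 a formal minus charge. The other molecule is propyne, a terminal alkyne with its triple bond between C3 and C5. C3 carries a methyl group and C5 carries a hydrogen. The right side holds one neutral molecule, an isoxazole, with a ring of five atoms in the order C3, C4, N8, O2, C5. The new C4-C3 bond joins the carbon bearing the aryl ring to the carbon bearing the methyl group. The new O2-C5 bond joins the oxygen to the alkyne carbon bearing the hydrogen. The drawing has no bond that breaks outright. Two bonds drawn triple on the left, C4-N8 and C3-C5, are drawn double in the ring. The formal charges on N8 and O2 are gone on the right. Reaction energies are differences between the separate, relaxed molecules of the two sides; all energies are electronic energies in the gas phase; only the level of the energy changes: the geometries are those of B3LYP-D3(BJ)/def2-SVP. This step's reaction energy is -76.7 kcal/mol at M06-2X/def2-TZVP and -81.4 kcal/mol at ωB97M-V/def2-TZVP; that is a shift of -4.7 kcal/mol. Over 231 counted steps of this class, the same change of level shifts the reaction energy by -4.8 kcal/mol in the median, by -5.4 kcal/mol to -3.9 kcal/mol in eight of ten; this step is among those counted and lies inside that span. For a further step of this class, the class's rule gives its reaction energy at ωB97M-V/def2-TZVP as the one at M06-2X/def2-TZVP less 4.8 kcal/mol; the margin is 0.9 kcal/mol, that span's farthest reach from its median; such a margin covers the move from one level to the other and says nothing of the error left at the second. Worked on this step, -76.7 kcal/mol less 4.8 kcal/mol makes -81.5 kcal/mol; the calculation at ωB97M-V/def2-TZVP has -81.4 kcal/mol, a gap of 0.1 kcal/mol, inside the margin.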